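Seven groups, one reaction: which quantity moves along with the barrier when only one group on the ring changes?

I start with the ethyl member, `CCc1cccc([C:3]#[N+:1][S-:8])c1.C[CH:7]=[CH2:5]>>CCc1cccc([C:3]2=[N:1][S:8][CH2:5][C@@H:7]2C)c1`. I read the reacting chain of atoms. C3 carries a triple bond to N1, N1 carries the positive charge, and S8 carries the negative charge. The partner in every member is propene, `[CH2:5]=[CH:7]C`. C7 bears the methyl group, and C5 is the methylene end. Two bonds form: C3-C7 and S8-C5. Nothing breaks as drawn. C3-N1 drops to a double bond, and C7-C5 drops to a single bond. The product carries a five-membered ring. Its ring atoms are C3, N1, S8, C5 and C7.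

Now I look for what differs. One group on the benzene ring changes, and it stands meta to the ring carbon that holds C3. I sort the seven by the atom that joins this group to the ring. In the ethyl and methoxymethyl members that atom is a saturated carbon, as in `COCc1cccc(C#[N+][S-])c1`. In the methoxycarbonyl, acetyl and trifluoroacetyl members it is a carbonyl carbon, as in `O=C(c1cccc(C#[N+][S-])c1)C(F)(F)F`. In the ethoxy and methoxycarbonyloxy members it is an oxygen, as in `CCOc1cccc(C#[N+][S-])c1`.

Where on the path does the saddle point lie? Bond orders are Wiberg bond orders in the IAO basis, at B3LYP-D3(BJ)/def2-SVP. The transition state is early in all seven members. I check the two new bonds in one group from the saturated-carbon sort: the optimised structure has C3-C7 at 2.27 Å and S8-C5 at 2.71 Å at the transition state of the ethyl member. Then I put a carbonyl-linked group beside it, with C3-C7 at 2.29 Å and S8-C5 at 2.73 Å at the transition state of the trifluoroacetyl member. How far have these bonds come by bond order? In the calculation, C3-C7 has covered 29% of the way to its product bond order at the transition state of the ethyl member, and S8-C5 has covered 28% of the way to its product bond order. Next, C3-C7 has covered 28% of the way to its product bond order at the transition state of the trifluoroacetyl member, and S8-C5 has covered 26% of the way to its product bond order.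

Now I need energies. What follows is electronic energy at ωB97M-V/def2-TZVP on geometries from B3LYP-D3(BJ)/def2-SVP in the gas phase wherever nothing else is named, with each barrier counted from the separated molecules. I take the reaction energies group by group and hold the barriers back for the moment. For the groups joined through saturated carbon, I begin with a reaction energy for the ethyl member of -51.3 kcal/mol in electronic energy between the separate, relaxed molecules of the two sides at ωB97M-V/def2-TZVP//B3LYP-D3(BJ)/def2-SVP in the gas phase. Beside it stands a reaction energy for the methoxymethyl member of -52.1 kcal/mol in electronic energy between the separate, relaxed molecules of the two sides at ωB97M-V/def2-TZVP//B3LYP-D3(BJ)/def2-SVP in the gas phase. Through oxygen, the calculation gives a reaction energy for the ethoxy member of -50.9 kcal/mol in electronic energy between the separate, relaxed molecules of the two sides at ωB97M-V/def2-TZVP//B3LYP-D3(BJ)/def2-SVP in the gas phase. Its oxygen-linked companion comes out with a reaction energy for the methoxycarbonyloxy member of -53.3 kcal/mol in electronic energy between the separate, relaxed molecules of the two sides at ωB97M-V/def2-TZVP//B3LYP-D3(BJ)/def2-SVP in the gas phase. Among the carbonyl-linked groups, I find a reaction energy for the methoxycarbonyl member of -53.1 kcal/mol in electronic energy between the separate, relaxed molecules of the two sides at ωB97M-V/def2-TZVP//B3LYP-D3(BJ)/def2-SVP in the gas phase. Next comes a reaction energy for the acetyl member of -53.3 kcal/mol in electronic energy between the separate, relaxed molecules of the two sides at ωB97M-V/def2-TZVP//B3LYP-D3(BJ)/def2-SVP in the gas phase. The third of them has a reaction energy for the trifluoroacetyl member of -54.6 kcal/mol in electronic energy between the separate, relaxed molecules of the two sides at ωB97M-V/def2-TZVP//B3LYP-D3(BJ)/def2-SVP in the gas phase.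

With those seven values in hand, I bring in the barrier as a whole. Across the series the barrier in electronic energy above the separated molecules at ωB97M-V/def2-TZVP//B3LYP-D3(BJ)/def2-SVP in the gas phase goes up as the reaction energy in electronic energy between the separate, relaxed molecules of the two sides at ωB97M-V/def2-TZVP//B3LYP-D3(BJ)/def2-SVP in the gas phase goes up. I want the line itself. A line through the 7 members gives the barrier in electronic energy above the separated molecules at ωB97M-V/def2-TZVP//B3LYP-D3(BJ)/def2-SVP in the gas phase a slope of 0.6 kcal/mol per kcal/mol against the reaction energy in electronic energy between the separate, relaxed molecules of the two sides at ωB97M-V/def2-TZVP//B3LYP-D3(BJ)/def2-SVP in the gas phase, with r squared 0.84 and a scatter of 0.3 kcal/mol. I test that line by leaving one member out. A line against the reaction energy in electronic energy between the separate, relaxed molecules of the two sides at ωB97M-V/def2-TZVP//B3LYP-D3(BJ)/def2-SVP in the gas phase that was fitted without the trifluoroacetyl member puts the barrier in electronic energy above the separated molecules at ωB97M-V/def2-TZVP//B3LYP-D3(BJ)/def2-SVP in the gas phase of that member at 9.0 kcal/mol, which came out 0.2 kcal/mol too low.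

Only now do I open the barriers themselves, pair by pair. I set one saturated-carbon group beside one oxygen-linked group. The barrier in electronic energy above the separated molecules at ωB97M-V/def2-TZVP//B3LYP-D3(BJ)/def2-SVP in the gas phase for the methoxycarbonyloxy member, 9.5 kcal/mol, is lower than that for the ethyl member, 10.8 kcal/mol. Then I cross the remaining saturated-carbon group with a carbonyl-linked one. The barrier in electronic energy above the separated molecules at ωB97M-V/def2-TZVP//B3LYP-D3(BJ)/def2-SVP in the gas phase for the methoxymethyl member, 10.2 kcal/mol, and that for the methoxycarbonyl member, 10.2 kcal/mol, are about the same. The acetyl and ethoxy members form the next pair. The barrier in electronic energy above the separated molecules at ωB97M-V/def2-TZVP//B3LYP-D3(BJ)/def2-SVP in the gas phase for the acetyl member, 10.2 kcal/mol, is lower than that for the ethoxy member, 11.8 kcal/mol. That leaves the member I held out of the line, with a barrier for the trifluoroacetyl member of 9.2 kcal/mol in electronic energy above the separated molecules at ωB97M-V/def2-TZVP//B3LYP-D3(BJ)/def2-SVP in the gas phase.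

Does the reaction energy go along with the barrier here? Among the seven members, in every pair that differs in both, the lower barrier in electronic energy above the separated molecules at ωB97M-V/def2-TZVP//B3LYP-D3(BJ)/def2-SVP in the gas phase goes with the lower reaction energy between the separate, relaxed molecules of the two sides.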